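Let us put the step on the board: `CCOC(=O)[C:8]1=[CH:2][C:1](=O)[C@@H:9]1C>>CCOC(=O)/[C:8]([CH:2]=[C:1]=O)=[CH:9]/C`. We start on the left with what sits where. The four-membered ring is made of C1, C2, C8 and C9. C1 is a carbonyl carbon, bonded to C2 and to C9. C2 carries one hydrogen and is doubly bonded to C8. C8 carries the ethyl ester group. C9 carries a methyl group and one hydrogen, and it is the stereocentre of the ring.

Now we read across to the right side, where the ring is gone. C1-C9 breaks. C1-C2 rises to a double bond, C8-C9 rises to a double bond, and C2-C8 drops to a single bond. The ester group is still on C8 and the methyl group is still on C9.

The step drawn here, read from left to right, is an electrocyclic ring opening of a cyclobutenone to a vinylketene.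

What we want next from the board is an energy. How high does the saddle point of this opening stand above the ring? And how far does that number differ from one level to another? The saddle point and the minima on both sides were optimised at B3LYP-D3(BJ)/def2-SVP, and each other level is a single point on those geometries. Barriers are counted from the reactant at its lowest located minimum; unless something else is named they are given in electronic energy, in the gas phase, at B3LYP-D3(BJ)/def2-SVP.

We take the shifts before the barriers themselves, and we begin with a new basis set under the same functional. Going from B3LYP-D3(BJ)/def2-SVP to B3LYP-D3(BJ)/def2-TZVP//B3LYP-D3(BJ)/def2-SVP, in electronic energy in the gas phase, lowers the barrier, counted from the reactant at its lowest located minimum, by 1.1 kcal/mol. Now we name a second functional, with the basis set of that last level. Going from B3LYP-D3(BJ)/def2-SVP to PBE0-D3(BJ)/def2-TZVP//B3LYP-D3(BJ)/def2-SVP, in electronic energy in the gas phase, raises the barrier, counted from the reactant at its lowest located minimum, by 1.5 kcal/mol.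

With the shifts on the board, we can write the barriers themselves beside them, in the same order of levels. With the saddle point and the minima on both sides kept as optimised at B3LYP-D3(BJ)/def2-SVP, the barrier in electronic energy above the reactant at its lowest located minimum in the gas phase comes to 28.5 kcal/mol at B3LYP-D3(BJ)/def2-SVP, 27.4 kcal/mol at B3LYP-D3(BJ)/def2-TZVP and 30.0 kcal/mol at PBE0-D3(BJ)/def2-TZVP.

That leaves the right side of the board against the left, level by level. For the opening of the ring, the calculation has a -10.6 kcal/mol reaction energy in electronic energy between the reactant and the product, each at its lowest located minimum at B3LYP-D3(BJ)/def2-SVP in the gas phase. The next single point gives a -11.6 kcal/mol reaction energy in electronic energy between the reactant and the product, each at its lowest located minimum at B3LYP-D3(BJ)/def2-TZVP//B3LYP-D3(BJ)/def2-SVP in the gas phase. On the same structures, the remaining single point comes out with a -7.2 kcal/mol reaction energy in electronic energy between the reactant and the product, each at its lowest located minimum at PBE0-D3(BJ)/def2-TZVP//B3LYP-D3(BJ)/def2-SVP in the gas phase.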